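Look at the groups around the reacting atoms in `[CH:1]#[N+:9][CH2-:3].C[C:8](C1CC1)=[CH2:5]>>C[C@@:8]1(C2CC2)[CH2:3][N:9]=[CH:1][CH2:5]1`: C8 carries a methyl group and a cyclopropyl group, while C5 is a plain methylene end of the double bond. What about the other partner? It is a chain of three heavy atoms: C1 bears one hydrogen and is triple-bonded to N9, N9 has a formal positive charge, and C3 is a methylene carbon with a formal negative charge. So you have two ends on the chain, C1 and C3, and two ends on the alkene, C5 and C8. Which end meets which? Read it off the product: C1 is joined to C5, and C3 is joined to C8. Two bonds form, C1-C5 and C3-C8, and none breaks. In the same step C5-C8 drops to a single bond. Now walk round the product and count the atoms: C8, C3, N9, C1, C5 and back to C8, which makes a five-membered ring. Where have the formal charges gone? The product as drawn carries none, and its ring has one double bond, between N9 and C1. Count the hydrogens on the ring atoms if you like: C1 keeps one, and C3 and C5 keep two each. The cyclopropyl ring, three-membered as drawn, stands intact on C8, and the methyl group stays on C8 as well. C8 therefore ends up with four different groups, namely the methyl group, the cyclopropyl group, C3 and C5, and the product is drawn with one configuration there. Every atom of the two partners is in the product, so nothing is lost along the way. How high is the barrier on the way to this ring?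

Energies are electronic, at B3LYP-D3(BJ)/def2-SVP; the barrier is counted from the complex of the two partners; each number in a solvent rests on single points at the gas-phase geometries and is set against the gas phase; 0.5 kcal/mol or less counts as about the same. The calculation finds a barrier of 11.7 kcal/mol in the gas phase. This is the saddle point that joins C1 to C5 and C3 to C8. In the conductor-like model acetonitrile raises the barrier by 1.5 kcal/mol and toluene raises it by 0.8 kcal/mol. In SMD acetonitrile raises the barrier by 1.5 kcal/mol and toluene raises it by 0.7 kcal/mol. The conductor-like model and SMD lie within 0.5 kcal/mol of each other in the barrier, for each solvent. The charges are IAO charges. The labelled atoms are C1, N9 and C3 of the chain and C5 and C8 of the alkene, and at them C1-C5 and C3-C8 form while C5-C8 drops to a single bond. The labelled atoms bear 0.19 e less charge, whatever its sign, at the transition state than at the reactant end of the path. Of every 100 steps computed alike whose labelled atoms bear over 0.10 e less charge, signs aside, at the transition state, acetonitrile in the conductor-like model lowers the barrier in 31, leaves it about the same in 35 and raises it in 34: this step is one of the 34 with the higher barrier; in SMD acetonitrile raises this step's barrier.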